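Look at the bonds that have to be made in `COC(=O)[N:9]=[N+:2]=[N-:7].O=C1N(C2CC2)C(=O)[CH:1]=[CH:4]1>>COC(=O)[N:9]1[N:2]=[N:7][C@H:1]2C(=O)N(C3CC3)C(=O)[C@@H:4]12`: N9-C4 and N7-C1 form. What has to give way? N9-N2 drops to a single bond, and C4-C1 drops to a single bond. Now read the two partners off the drawing. The azide chain runs from N9, which carries the methoxycarbonyl group, through N2, with its formal plus charge, to N7, with its formal minus charge. C1 and C4 are the two doubly bonded carbons of the ring, each joined to a carbonyl group, and the ring nitrogen bears a cyclopropyl group. The step drawn here, read from left to right, is a 1,3-dipolar cycloaddition of an azide to an alkene.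

At the saddle point of this step, the reacting atoms form a ring of five atoms. That saddle point and the minima on both sides were optimised at B3LYP-D3(BJ)/def2-SVP, and every other level you meet here is a single point on those geometries. How high does the saddle point lie above the two molecules? And how far does that number differ from level to level?

The level is B3LYP-D3(BJ)/def2-SVP in the gas phase, the energies are given in electronic energy and a barrier is counted from the separated molecules, unless something else is named. Start with the optimisation's own level, where the calculation arrives at a barrier that comes to 10.8 kcal/mol above the separated molecules, in electronic energy at B3LYP-D3(BJ)/def2-SVP in the gas phase. The first single point gives a barrier that comes to 17.3 kcal/mol above the separated molecules, in electronic energy at M06-2X/6-311+G(d,p)//B3LYP-D3(BJ)/def2-SVP in the gas phase. The second single point yields a barrier that comes to 18.1 kcal/mol above the separated molecules, in electronic energy at ωB97X-D/6-311+G(d,p)//B3LYP-D3(BJ)/def2-SVP in the gas phase.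

What about the product end of the path? For the geometry's own level, you have a reaction energy that comes to -26.3 kcal/mol between the separate, relaxed molecules of the two sides, in electronic energy at B3LYP-D3(BJ)/def2-SVP in the gas phase. The first single point gives you a reaction energy that comes to -28.1 kcal/mol between the separate, relaxed molecules of the two sides, in electronic energy at M06-2X/6-311+G(d,p)//B3LYP-D3(BJ)/def2-SVP in the gas phase. The second one yields a reaction energy that comes to -28.1 kcal/mol between the separate, relaxed molecules of the two sides, in electronic energy at ωB97X-D/6-311+G(d,p)//B3LYP-D3(BJ)/def2-SVP in the gas phase.

Now return to the barrier and set each single point against the geometry's own level. With B3LYP-D3(BJ)/def2-SVP as the reference, M06-2X/6-311+G(d,p)//B3LYP-D3(BJ)/def2-SVP gives a barrier, counted from the separated molecules, that is 6.5 kcal/mol higher, in electronic energy in the gas phase. Next, with B3LYP-D3(BJ)/def2-SVP as the reference, ωB97X-D/6-311+G(d,p)//B3LYP-D3(BJ)/def2-SVP gives a barrier, counted from the separated molecules, that is 7.3 kcal/mol higher, in electronic energy in the gas phase.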